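`CC/[CH:4]=[CH:2]/[C+](C)[CH:8]=[CH2:9]`

Four bonds have to change, C9-C4, C9-C8, C2-C4 and the bond from C2 to the central carbon, and the drawing shows what happens to each of them: `CC/[CH:4]=[CH:2]/[C+](C)[CH:8]=[CH2:9]>>CC[C@H:4]1[CH2:9][CH+:8]C(C)=[CH:2]1`. As drawn, from left to right, this step is a 4 pi electrocyclic ring closure of a pentadienyl cation.

Take the open chain on the left and walk along it. It is a cation with five carbons in a row: C9, C8, a central carbon without a label, C2 and C4. C9 is a methylene end with two hydrogens and no other group, and it is double-bonded to C8, which carries one hydrogen. The central carbon holds the formal positive charge and a methyl group, and it sits between C8 and C2. C2 carries one hydrogen and is double-bonded to C4. C4, at the far end of the chain from C9, carries one hydrogen and the ethyl group.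

Now the bookkeeping, the way you would do it with a pencil beside the drawing. C9 and C4 are the two ends of the chain, and the new bond C9-C4 forms between them, so the chain closes on itself. That is the one new bond in the step, and no pair of atoms comes apart. C9-C8 drops to a single bond. C2-C4 drops to a single bond, and the bond from C2 to the central carbon rises to a double bond.

The product on the right is a five-membered carbon ring that still bears a positive charge. Going round it from C4, the atoms are C9, C8, the carbon with the methyl group, and C2, which leads back to C4. C9 is now a ring methylene. As drawn, the positive charge stands on C8, and the ring's one double bond joins C2 to the carbon with the methyl group. C4 now has four different neighbours: its hydrogen, the ethyl group, C2 and C9. The drawing gives it one definite configuration. So the new bond joins a carbon bearing the ethyl group to a carbon bearing two hydrogens, and the methyl group stands on the ring carbon next to both C8 and C2.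

How far a bond has come means the share that it has made of its change in Wiberg bond order between the path's two ends; energies are electronic, at B3LYP-D3(BJ)/def2-SVP, in the gas phase, counted from the minimum at the reactant end of the path. The barrier comes to 10.5 kcal/mol, the reaction energy to -9.2 kcal/mol. The saddle point in numbers: C9-C4 2.14 Å (bond order 0.40). 37%: so far the forming bond has come at the saddle point; over 55 steps of the class, computed alike, the median is 29%, and the middle eight tenths run from 20% to 44%: this step lies inside that span. These steps split at their median reaction energy, -19.9 kcal/mol: the more downhill half has its saddle points at a median of 26%, the other half at 40%: in this class the bonds have come less far at the saddle points of the more downhill steps; this step is of the less downhill half. Its class beside two others computed alike, in the order of their median reaction energies; each gives that median and the median of how far the bonds have come at the saddle points: 57 steps of the kind a 1,3-dipolar cycloaddition of an azomethine imine to an alkyne: -58.7 kcal/mol, 24%; this step's own class, 55 steps: -19.9 kcal/mol, 29%; 45 steps of the kind a 1,3-silyl shift of an allylsilane: +4.2 kcal/mol, 52%. Within 15 points of the median of this step's class: there lie eight of ten or more of its steps, and so much a next step of the class has to allow for; less far the more downhill that next step is.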